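On the left of `CS[C:8](=[S:7])[O:9][c:6]1ccc(-c2ccccn2)cc1>>CS[C:8]([S:7][c:6]1ccc(-c2ccccn2)cc1)=[O:9]`, the ring carbon C6 belongs to a benzene ring that carries a pyridine ring in the para position, and C6 is bound to O9. O9 links that ring to C8, and C8 also bears a doubly bound S7 and a methylthio group. On the right, the same aryl group sits on S7, while C8 keeps its methylthio group and now carries a doubly bound O9.

The step drawn here, read from left to right, is a 1,3 shift of an aryl group from oxygen to sulfur in O-aryl thiono compounds.

As drawn, C6-S7 forms and C6-O9 breaks. In the same step, O9-C8 rises to a double bond and C8-S7 drops to a single bond. How high is the saddle point between these two structures? Which number deserves the name of the barrier, and how far does that number move with the kind of energy, the level of theory and the medium?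

A convention comes first: energies are given in electronic energy at ωB97M-V/def2-TZVP//B3LYP-D3(BJ)/def2-SVP in the gas phase and a barrier is counted from the reactant at its lowest located minimum, unless something else is named. The calculation then places the saddle point at a barrier that comes to 41.4 kcal/mol above the reactant at its lowest located minimum, in electronic energy at ωB97M-V/def2-TZVP//B3LYP-D3(BJ)/def2-SVP in the gas phase.

The kind of energy is the first thing to vary. Zero-point energy gives a barrier that comes to 39.7 kcal/mol above the reactant at its lowest located minimum, in electronic energy with zero-point energy at ωB97M-V/def2-TZVP//B3LYP-D3(BJ)/def2-SVP in the gas phase. Next comes enthalpy, with a barrier that comes to 39.6 kcal/mol above the reactant at its lowest located minimum, in enthalpy at ωB97M-V/def2-TZVP//B3LYP-D3(BJ)/def2-SVP in the gas phase. The free energy of activation is the difference in Gibbs free energy between the saddle point and the reactant at a given temperature and standard state. The harmonic treatment yields a barrier that comes to 41.0 kcal/mol above the reactant at its lowest located minimum, in free energy (harmonic, 1 atm) at ωB97M-V/def2-TZVP//B3LYP-D3(BJ)/def2-SVP in the gas phase. The treatment of low modes gives a barrier that comes to 40.2 kcal/mol above the reactant at its lowest located minimum, in free energy (low modes after Grimme, 1 atm) at ωB97M-V/def2-TZVP//B3LYP-D3(BJ)/def2-SVP in the gas phase. With the other standard state, the harmonic treatment has a barrier that comes to 41.0 kcal/mol above the reactant at its lowest located minimum, in free energy (harmonic, 1 M) at ωB97M-V/def2-TZVP//B3LYP-D3(BJ)/def2-SVP in the gas phase. The low-mode treatment then has a barrier that comes to 40.2 kcal/mol above the reactant at its lowest located minimum, in free energy (low modes after Grimme, 1 M) at ωB97M-V/def2-TZVP//B3LYP-D3(BJ)/def2-SVP in the gas phase.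

The geometries can also stay fixed while the level of theory changes. Side by side, the barrier in electronic energy above the reactant at its lowest located minimum in the gas phase, always with the saddle point and the minima on both sides as optimised at B3LYP-D3(BJ)/def2-SVP, comes to 39.8 kcal/mol at B3LYP-D3(BJ)/def2-SVP, 39.3 kcal/mol at B3LYP/6-31G(d), 44.9 kcal/mol at M06-2X/6-31G(d), 43.7 kcal/mol at M06-2X/def2-TZVP and 41.4 kcal/mol at ωB97M-V/def2-TZVP. Measured against the level of the geometries, going from B3LYP-D3(BJ)/def2-SVP to B3LYP/6-31G(d)//B3LYP-D3(BJ)/def2-SVP, in electronic energy in the gas phase, moves the barrier, counted from the reactant at its lowest located minimum, by 0.5 kcal/mol: the two values count as about the same. In the next comparison, going from B3LYP-D3(BJ)/def2-SVP to M06-2X/6-31G(d)//B3LYP-D3(BJ)/def2-SVP, in electronic energy in the gas phase, raises the barrier, counted from the reactant at its lowest located minimum, by 5.1 kcal/mol. The last comparison runs the same way: going from B3LYP-D3(BJ)/def2-SVP to M06-2X/def2-TZVP//B3LYP-D3(BJ)/def2-SVP, in electronic energy in the gas phase, raises the barrier, counted from the reactant at its lowest located minimum, by 3.9 kcal/mol.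

The medium comes last. For the polar solvent, the barrier, counted from the reactant at its lowest located minimum, moves by 0.9 kcal/mol on the way from the gas phase into a conductor-like polarizable continuum model of acetonitrile, at B3LYP-D3(BJ)/def2-SVP, in electronic energy: the two values count as about the same. Next in the series, the barrier, counted from the reactant at its lowest located minimum, moves by 1.0 kcal/mol on the way from the gas phase into the SMD (solvation model based on density) continuum model of acetonitrile, at B3LYP-D3(BJ)/def2-SVP, in electronic energy: the two values count as about the same. For the other solvent, the barrier, counted from the reactant at its lowest located minimum, moves by 0.4 kcal/mol on the way from the gas phase into a conductor-like polarizable continuum model of toluene, at B3LYP-D3(BJ)/def2-SVP, in electronic energy: the two values count as about the same. Its second model completes the series: the barrier, counted from the reactant at its lowest located minimum, moves by 0.5 kcal/mol on the way from the gas phase into the SMD (solvation model based on density) continuum model of toluene, at B3LYP-D3(BJ)/def2-SVP, in electronic energy: the two values count as about the same.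

The step ends with a reaction energy that comes to -13.4 kcal/mol between the minima at the two ends of the path, in electronic energy at B3LYP-D3(BJ)/def2-SVP in the gas phase. The path also has a reaction energy that comes to -14.7 kcal/mol between the minima at the two ends of the path, in electronic energy at ωB97M-V/def2-TZVP//B3LYP-D3(BJ)/def2-SVP in the gas phase.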